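`C[CH:8](C)[N:4]=[C:2]=O`

In both channels the bonds change inside a ring of four atoms: C8, H8, N4 and C2. The reactant is `C[CH:8](C)[N:4]=[C:2]=O`, an isopropyl group on the nitrogen of an isocyanate. C8 carries H8 and is bonded to N4, and N4 is double-bonded to C2.

The fork lies in where H8 goes and in what C8 does. In channel 1, `C[CH:8](C)[N:4]=[C:2]=O>>C[C:8](C)=[N:4][CH:2]=O`, C8-H8 breaks and C2-H8 forms. The product `C[C:8](C)=[N:4][CH:2]=O` has H8 on the carbonyl carbon, C8-N4 rises to a double bond, and N4-C2 drops to a single bond. In channel 2, `C[CH:8](C)[N:4]=[C:2]=O>>C[C:8]1(C)[C:2](=O)[NH:4]1`, C8-H8 breaks as well, but N4-H8 forms and C8-C2 forms. The product `C[C:8]1(C)[NH:4][C:2]1=O` holds a three-membered ring made of C8, C2 and N4, with the carbonyl group in the ring.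

What is open? How far has each bond changed at each saddle point? How high is each barrier, and which of the two has the smaller one?

Take channel 1. Its optimised saddle point shows 1.29 Å for C2-H8 and 1.69 Å for C8-H8 at the transition state of channel 1. For what follows on bond orders, the bond orders are of Wiberg's kind, in the IAO basis, at B3LYP-D3(BJ)/def2-SVP on the data set's geometries. On the two bonds to hydrogen: C2-H8 has made 63% of its change in bond order at the transition state of channel 1, and C8-H8 has made 76% of its change in bond order. As a whole, the transition state of channel 1 is late.

Now channel 2, where three bonds are made or broken. Here the geometry has 1.54 Å for C8-C2 and 1.36 Å for N4-H8 and 1.21 Å for C8-H8 at the transition state of channel 2. On the new carbon-carbon bond: C8-C2 has made 84% of its change in bond order. On the two bonds to hydrogen: N4-H8 has made 39% of its change in bond order, and C8-H8 has made 43% of its change in bond order. Setting the ring closure beside the hydrogen shift: at the transition state of channel 2, C8-C2 is further along than N4-H8, and at the transition state of channel 2, C8-H8 is less advanced than C8-C2. As a whole, the transition state of channel 2 is central.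

Now the energies, with a word on bookkeeping: unless something else is named, an energy here is an electronic energy at B3LYP-D3/TZVP in the gas phase, and a barrier is counted from the reactant as the data set optimised it on its own. The energies are the RGD1 data set's own, at B3LYP-D3/TZVP; the set assigned each saddle point to its reaction with a trained classifier and reports no path followed from any of them at a DFT level; bond orders and charges are ours, at B3LYP-D3(BJ)/def2-SVP on the data set's geometries.

How do the two products sit in energy? In the calculation, the reaction energy in electronic energy at B3LYP-D3/TZVP in the gas phase (between the molecules of the two sides, each as the data set optimised it on its own) on channel 2, 35.4 kcal/mol, is higher than that on channel 1, 14.0 kcal/mol.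

That leaves the barriers. Computed from the common reactant, going from channel 1 to channel 2 raises the barrier in electronic energy at B3LYP-D3/TZVP in the gas phase (above the reactant as the data set optimised it on its own) by 3.4 kcal/mol, from 77.8 kcal/mol to 81.2 kcal/mol. The verdict of the calculation is that channel 1 has the lower barrier of the two channels told here.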